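The bonds to be made and broken stand in the reaction `N[C:7](C[C:5](O)(O)[C:1](N)=O)=[O:6]>>N[C:7]1([O:6][C:1](N)=O)C[C:5]1(O)O`: C5-C7 forms, C1-O6 forms, C5-C1 breaks and C7-O6 drops to a single bond. A class here gathers steps in which the same bonds change; in this step a carbon-carbon bond forms, a carbon-oxygen bond forms, a carbon-carbon bond breaks and a carbon-oxygen double bond becomes a single bond; its fellow members are steps that start from one molecule, from two public data sets, recomputed here. In the steps of one class the same bonds change and the same ones share an atom; the members have at most 10 non-hydrogen atoms. The reactant `N[C:7](=[O:6])C[C:5](O)(O)[C:1](N)=O` is an open chain of four carbons with a primary amide at each end. C7 is the carbonyl carbon of one amide: it bears the double-bonded oxygen O6 and an amino group, and it is joined to the methylene carbon of the chain. That methylene carbon carries two hydrogens and links C7 to C5, so C7 and C5 stand one atom apart in the reactant. C5 is the other interior carbon of the chain; it carries two hydroxyl groups and is bonded to C1. C1 is the carbonyl carbon of the other amide, with a double-bonded oxygen and an amino group of its own. Read along the chain, the reacting atoms run O6, C7, then C5 beyond the methylene carbon, then C1. The carbamoyl group on C5 ends up on O6. The product `N[C:1](=O)[O:6][C:7]1(N)C[C:5]1(O)O` is a cyclopropane whose new ring consists of the three carbons C5, C7 and the methylene carbon. In it C7 bears an amino group and O6, O6 links C7 to C1, and C1 is the carbonyl carbon of a carbamate. At the saddle point C1, C5, C7 and O6 form a ring of four atoms. Geometries from B3LYP-D3(BJ)/def2-SVP; on them electronic energies in the gas phase, barriers from the minimum at the reactant end of the path. 83.7 kcal/mol at B3LYP-D3(BJ)/def2-SVP, 85.5 kcal/mol at ωB97M-V/def2-TZVP: this step's barrier moves by +1.8 kcal/mol between the two. That move has a median of -0.3 kcal/mol in its class (119 steps computed alike) and runs from -3.0 kcal/mol to +3.2 kcal/mol in eight of ten: this step lies inside that span. A small median move, -0.3 kcal/mol: the allowance is what to mind; what carries over to a next step computed alike is the barrier at B3LYP-D3(BJ)/def2-SVP plus the class's median, with an allowance of 3.5 kcal/mol, as an estimate of the barrier at ωB97M-V/def2-TZVP: of the steps counted, eight of ten or more bear that out. This step's own two misses: 1.8 kcal/mol with nothing added, 2.1 kcal/mol with the median added (83.4 kcal/mol against 85.5 kcal/mol); the second is within the allowance; for this one step adding the median widens the miss. The 119 steps counted include this step.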